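Let us start with what is drawn. In `CO[C:6](=[CH2:5])[O:8][CH2:4][C:7](N(C)C)=[CH2:1]` the carbon C6 carries a methoxy group, a terminal methylene C5 and the oxygen O8. O8 is bonded to the methylene C4, and C4 to C7. C7 carries a dimethylamino group and the terminal methylene C1. To reach `CO[C:6]([CH2:5][CH2:1][C:7](N(C)C)=[CH2:4])=[O:8]`, C5-C1 forms and O8-C4 breaks. C6-O8 rises to a double bond and C4-C7 rises to a double bond. C5-C6 drops to a single bond and C7-C1 drops to a single bond. At the transition state the reacting atoms form a ring of six atoms, a chair.

What would one say from the structures alone? The forecaster reasoned that the methoxy group on the ketene acetal carbon should feed electron density toward the bond-forming methylene and into the growing carbonyl. It reasoned that the central allyl carbon would take on radical or cationic character, and that the nitrogen lone pair should stabilise it and ease the cleavage of the carbon-oxygen bond, but this was mistaken: that cleavage puts such character on the end carbons of the allyl unit, C1 and C4, not on C7. The forecaster concluded that the barrier should lie below that of a plain allyl vinyl ether. For the energy balance, the forecaster argued that a weak carbon-oxygen single bond and a ketene acetal double bond would be traded for a carbon-carbon single bond and an ester carbonyl, while the enamine was expected to survive on the other side of C7. It expected a strong release of energy.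

Now we need a convention: barriers are counted from the reactant at its lowest located minimum; unless something else is named they are given in electronic energy, in the gas phase, at ωB97M-V/def2-TZVP//B3LYP-D3(BJ)/def2-SVP. For this saddle point we write on the board a barrier in electronic energy above the reactant at its lowest located minimum at ωB97M-V/def2-TZVP//B3LYP-D3(BJ)/def2-SVP in the gas phase that comes to 30.7 kcal/mol. On the height of the climb, the blind forecast of 22.0 kcal/mol for the barrier in electronic energy above the reactant at its lowest located minimum at ωB97M-V/def2-TZVP//B3LYP-D3(BJ)/def2-SVP in the gas phase was 8.7 kcal/mol too low. Between the two sides the calculation finds a -36.4 kcal/mol reaction energy in electronic energy between the separate, relaxed molecules of the two sides at ωB97M-V/def2-TZVP//B3LYP-D3(BJ)/def2-SVP in the gas phase. The blind forecast of -25.0 kcal/mol for the reaction energy in electronic energy between the separate, relaxed molecules of the two sides at ωB97M-V/def2-TZVP//B3LYP-D3(BJ)/def2-SVP in the gas phase was 11.4 kcal/mol too high.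

The same saddle point can be quoted in other kinds of energy, and we go through them one by one. As the opening correction, going from electronic energy to electronic energy with zero-point energy at B3LYP-D3(BJ)/def2-SVP in the gas phase lowers the barrier, counted from the reactant at its lowest located minimum, by 2.0 kcal/mol. The thermal terms come next, and going from electronic energy to enthalpy at B3LYP-D3(BJ)/def2-SVP in the gas phase lowers the barrier, counted from the reactant at its lowest located minimum, by 2.0 kcal/mol. With the harmonic entropy included we have a barrier in free energy (harmonic, 1 atm) above the reactant at its lowest located minimum at ωB97M-V/def2-TZVP//B3LYP-D3(BJ)/def2-SVP in the gas phase that comes to 29.0 kcal/mol. The treatment after Grimme lets each vibration's entropy lie between that of a harmonic oscillator and that of a free rotor, closer to the rotor the softer the vibration, while zero-point energy and enthalpy stay harmonic. Treated that way, the step has a barrier in free energy (low modes after Grimme, 1 atm) above the reactant at its lowest located minimum at ωB97M-V/def2-TZVP//B3LYP-D3(BJ)/def2-SVP in the gas phase that comes to 28.7 kcal/mol. Changing the standard state leaves us with a barrier in free energy (low modes after Grimme, 1 M) above the reactant at its lowest located minimum at ωB97M-V/def2-TZVP//B3LYP-D3(BJ)/def2-SVP in the gas phase that comes to 28.7 kcal/mol.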